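Here is the problem as it is set. The reactant `C[N:8](O)[C@H:5](C)[CH2:7][C:1](=O)O` fragments into two molecules: `C[N:8](O)[C@H:5](C)[CH2:7][C:1](=O)O>>C[CH:5]=[CH2:7].C[N:8](O)[C:1](=O)O`. How high is the barrier, and which of N8-C1 and C7-C1 has come further at the transition state? The energies are electronic energies at B3LYP-D3/TZVP in the gas phase, each side as the set optimised it, each molecule on its own: the energies and the saddle point come from the RGD1 data set, which assigned the saddle point to this reaction with a trained classifier and reports no path followed from it at a DFT level. Ours are the bond orders (Wiberg, IAO basis) and the IAO charges, at B3LYP-D3(BJ)/def2-SVP on the set's geometries.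

You read the structures before anything else. In the reactant N8 is bonded to C5, C5 to C7, and C7 to the acid carbon C1. In the products N8 is bonded to C1, and C5 and C7 sit in `[CH2:7]=[CH:5]C`. So N8-C1 forms, C7-C1 breaks, C5-N8 breaks, and C5-C7 rises to a double bond. What ring do the reacting atoms make? A ring of four atoms: N8, C5, C7 and C1.

What would you say without numbers? The forecaster pictured a cyclic shift of electrons with the carbonyl oxygen taking up density. It reasoned that breaking a carbon-carbon single bond should be the costly part, and it expected the new double bond and the amide-like bond to pay some of that back. The forecaster thought that the hydroxy group on N8 should make the nitrogen a weaker nucleophile, so it expected the forming bond to be still long. The forecaster expected the breaking bond from C5 to N8 to be well stretched, and it thought the methyl group on C5 would support positive character there.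

Now the energies. The climb comes out as a barrier of 63.2 kcal/mol above the reactant. On that height: the blind forecast of 39.0 kcal/mol for the barrier came out 24.2 kcal/mol too low. For the whole step the calculation has a reaction energy of 18.4 kcal/mol. The way back has a 44.8 kcal/mol reverse barrier above the separate products.

How do the bonds stand at the saddle point? The optimised structure has lengths of 1.56 Å for N8-C1 and 1.95 Å for C7-C1 and 2.12 Å for C5-N8 at the transition state. The forecast of 1.90 Å for N8-C1 came out 0.34 Å too long. For the breaking bond at nitrogen, the forecast of 2.05 Å for C5-N8 came out 0.07 Å too short, which counts as a hit. On how far each has come: N8-C1 stands at 68% of its change in bond order, and C7-C1 stands at 53% of its change in bond order.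

The answer: a barrier of 63.2 kcal/mol above the reactant at B3LYP-D3/TZVP; N8-C1 further along than C7-C1 at the transition state.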